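The step is drawn as `COC(=O)[CH:9]=[N+:5]=[N-:7].Brc1ccc(C[C:6]#[CH:3])cc1>>COC(=O)[C@@H:9]1[N:5]=[N:7][CH:3]=[C:6]1Cc1ccc(Br)cc1`. In the diazo partner, C9 carries one hydrogen and an ester group, and it is bonded to N5, which is bonded to the terminal N7. In the alkyne partner, C3 is the terminal carbon and carries one hydrogen, while C6 carries a methylene group that leads to a bromophenyl ring. C9-C6 forms and N7-C3 forms, so a ring of five atoms closes, holding C9, N5, N7, C3 and C6. C9-N5 drops to a single bond, and C3-C6 drops from a triple to a double bond. As drawn, from left to right, this step is a 1,3-dipolar cycloaddition of a diazo compound to an alkyne. In the calculated transition state the reacting atoms form a ring of five atoms, and the carbonyl group on C9 is s-trans.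

How high is this saddle point, and which number carries the name of barrier? To which kind of energy does a quoted value belong, and from which point is it counted?

As the convention of this account, the level is ωB97M-V/def2-TZVP//B3LYP-D3(BJ)/def2-SVP in the gas phase, the energies are given in electronic energy and a barrier is counted from the separated molecules, unless something else is named. On that footing the calculation arrives at a barrier that comes to 17.7 kcal/mol above the separated molecules, in electronic energy at ωB97M-V/def2-TZVP//B3LYP-D3(BJ)/def2-SVP in the gas phase. The first correction brings a barrier that comes to 18.8 kcal/mol above the separated molecules, in electronic energy with zero-point energy at ωB97M-V/def2-TZVP//B3LYP-D3(BJ)/def2-SVP in the gas phase. The next kind of energy gives a barrier that comes to 18.3 kcal/mol above the separated molecules, in enthalpy at ωB97M-V/def2-TZVP//B3LYP-D3(BJ)/def2-SVP in the gas phase. The step to free energy brings a barrier that comes to 32.4 kcal/mol above the separated molecules, in free energy (harmonic, 1 atm) at ωB97M-V/def2-TZVP//B3LYP-D3(BJ)/def2-SVP in the gas phase.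

The treatment of low modes after Grimme gives each vibration an entropy that lies between that of a harmonic oscillator and that of a free rotor, nearer the rotor for a softer vibration, and it keeps zero-point energy and enthalpy harmonic. Applied to this saddle point, it yields a barrier that comes to 33.5 kcal/mol above the separated molecules, in free energy (low modes after Grimme, 1 atm) at ωB97M-V/def2-TZVP//B3LYP-D3(BJ)/def2-SVP in the gas phase. The standard state is the remaining choice, and the calculation then has a barrier that comes to 31.6 kcal/mol above the separated molecules, in free energy (low modes after Grimme, 1 M) at ωB97M-V/def2-TZVP//B3LYP-D3(BJ)/def2-SVP in the gas phase.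

From where is the barrier counted? The two partners also form a complex, and this minimum at the reactant end of the path is a second starting point. The bare count from it comes out as a barrier that comes to 26.0 kcal/mol above the complex of the two partners, in electronic energy at ωB97M-V/def2-TZVP//B3LYP-D3(BJ)/def2-SVP in the gas phase. The same starting point gives a barrier that comes to 27.6 kcal/mol above the complex of the two partners, in free energy (low modes after Grimme, 1 M) at ωB97M-V/def2-TZVP//B3LYP-D3(BJ)/def2-SVP in the gas phase. As for the distance between the two zeros, counted from the complex of the two partners the barrier in electronic energy at B3LYP-D3(BJ)/def2-SVP in the gas phase is 11.2 kcal/mol higher than counted from the separated molecules. The depth of the complex is no sharp number here: in a double-zeta basis close partners borrow each other's basis functions, and that lowers both the complex and the transition state by a few kcal/mol against the separated molecules.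

The step has a reaction energy of -38.0 kcal/mol between the minima at the two ends of the path, in electronic energy at B3LYP-D3(BJ)/def2-SVP in the gas phase. The path shows a reaction energy of -41.9 kcal/mol between the minima at the two ends of the path, in electronic energy at ωB97M-V/def2-TZVP//B3LYP-D3(BJ)/def2-SVP in the gas phase.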